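Both reactants carry bromine on or beside the atoms that react. In `[O-:7][N+:4]#[C:3]Br`, a nitrile oxide, the chain runs from C3 through N4 to O7. C3 bears a bromine, N4 carries the formal positive charge and O7 carries the formal negative charge. In `[CH2:6]=[C:8](Br)C=O` the double bond joins C6 and C8: C6 is a methylene end with two hydrogens, and C8 bears a bromine and the aldehyde group.

The chain can add across this double bond in two ways, and the two ways differ in the pairing of its ends with the alkene carbons. On the substituted carbon at carbon path, C3-C8 forms and O7-C6 forms. The product is `O=C[C@:8]1(Br)[CH2:6][O:7][N:4]=[C:3]1Br`, with the two bromine-bearing carbons bonded to each other. On the substituted carbon at oxygen path, C3-C6 forms and O7-C8 forms. The product is `O=C[C@:8]1(Br)[CH2:6][C:3](Br)=[N:4][O:7]1`, with O7 bonded to C8 and the methylene C6 standing between C8 and C3. In both paths C6-C8 drops to a single bond and C3-N4 drops from a triple to a double bond. Each transition state has the aldehyde carbonyl group s-cis to the C6-C8 double bond, with the reacting atoms in a ring of five atoms.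

The forecaster reasoned that the substituted carbon at carbon path would bring the bromine on C3 up against the bromine and aldehyde group on C8. It reasoned that a new carbon-carbon bond between two fully substituted carbons would raise that transition state. The forecaster expected that the small oxygen end would meet C8 on the rival path, and that C3 would meet the open methylene C6. The forecaster thought that the terminal methylene would draw O7 by its orbital coefficient. It reasoned that the opposing orbital interaction would favour C3 at C6 and O7 at C8. The forecaster judged that an electronic mismatch would partly offset the advantage of that pairing. The forecaster expected that the substituted carbon at oxygen path would have the lower barrier, and it guessed a figure for the gap.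

Unless something else is named, an energy here is an electronic energy at ωB97M-V/def2-TZVP on geometries from B3LYP-D3(BJ)/def2-SVP in the gas phase, and a barrier is counted from the separated molecules. On the order of the two barriers, the blind forecast that the substituted carbon at oxygen path would have the lower barrier holds: the barrier in electronic energy above the separated molecules at ωB97M-V/def2-TZVP//B3LYP-D3(BJ)/def2-SVP in the gas phase on the substituted carbon at oxygen path, 8.2 kcal/mol, is lower than that on the substituted carbon at carbon path, 10.8 kcal/mol. The blind forecast of 2.0 kcal/mol for the gap by which the substituted carbon at oxygen path would lie below the other, both barriers taken in electronic energy above the separated molecules at ωB97M-V/def2-TZVP//B3LYP-D3(BJ)/def2-SVP in the gas phase, came out 0.6 kcal/mol too small, which counts as a hit. In the calculation, the barrier in electronic energy above the separated molecules at ωB97M-V/def2-TZVP//B3LYP-D3(BJ)/def2-SVP in the gas phase of the substituted carbon at carbon path lies 2.6 kcal/mol above that of the substituted carbon at oxygen path. The substituted carbon at oxygen path is favoured over the substituted carbon at carbon path, of the paths computed.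

The geometry of each saddle point comes next. Charges are IAO charges and bond orders are Wiberg bond orders in the IAO basis, at B3LYP-D3(BJ)/def2-SVP. One saddle point shows lengths of 2.30 Å for C3-C8 and 2.16 Å for O7-C6 at the transition state of the substituted carbon at carbon path. It carries a charge of -0.14 e on C8 and a charge of -0.20 e on C6. Its counterpart shows lengths of 2.18 Å for C3-C6 and 2.54 Å for O7-C8 at the transition state of the substituted carbon at oxygen path. It carries a charge of -0.26 e on C6 and a charge of -0.10 e on C8. At the transition state of the substituted carbon at oxygen path, O7-C8 is less advanced than C3-C6. The transition state is early in both paths. On the atoms of the dipole, the two paths are about the same in the charge on C3 and the charge on O7, all at the transition state.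

For the two ring products, the reaction energy in electronic energy between the separate, relaxed molecules of the two sides at ωB97M-V/def2-TZVP//B3LYP-D3(BJ)/def2-SVP in the gas phase on the substituted carbon at carbon path, -52.4 kcal/mol, is higher than that on the substituted carbon at oxygen path, -57.2 kcal/mol. For the method behind the geometries, the barrier in electronic energy above the separated molecules at B3LYP-D3(BJ)/def2-SVP in the gas phase on the substituted carbon at oxygen path, 2.3 kcal/mol, is lower than that on the substituted carbon at carbon path, 6.0 kcal/mol.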